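Two substituents flank the triple bond of `[CH:5]#[C:8]c1ccc(Br)cc1`: C5, at the end of the chain, bears one hydrogen, and C8 bears a benzene ring with bromine para to the alkyne. In the borane `C[B:4](C)[Cl:9]`, B4 bears two methyl groups and Cl9, three substituents in all. The reaction as drawn is `Brc1ccc([C:8]#[CH:5])cc1.C[B:4](C)[Cl:9]>>C[B:4](C)/[CH:5]=[C:8](/c1ccc(Br)cc1)[Cl:9]`. The step drawn here, read from left to right, is a haloboration of an alkyne, boron and the halogen adding to one side over four centres. The four centres are C5 and C8 of the alkyne, with B4 and Cl9 of the borane. The bond that breaks is B4-Cl9, the one link between boron and halogen in the borane. Two bonds form in its place, C5-B4 and C8-Cl9, and each joins one atom of the borane to one carbon of the alkyne. In the product `C[B:4](C)/[CH:5]=[C:8](\[Cl:9])c1ccc(Br)cc1`, C5-C8 is a double bond where the alkyne has a triple bond. C5 now bears B4 and its hydrogen, and C8 now bears Cl9 and the bromophenyl ring. B4 and Cl9 stand cis across that double bond as drawn, and B4 now has C5 as its third substituent beside the two methyl groups. One level throughout, B3LYP-D3(BJ)/def2-SVP, geometries and harmonic frequencies included; 298.15 K, ideal gases at 1 atm each; in this class two molecules meet at the saddle point; each barrier is taken from the separated molecules. Zero-point energy, thermal enthalpy and entropy all change on the way up; the first two changes, and minus the temperature times the third, make the electronic barrier a free energy of activation. In electronic energy the barrier is 11.1 kcal/mol, in free energy 24.1 kcal/mol: this step's correction comes to +13.0 kcal/mol. +12.6 kcal/mol is the entropy term by itself: where two molecules moved and turned freely, one unit does so at the saddle point, and the rest has become vibration. Over 59 counted steps of the class: a median correction of +12.3 kcal/mol, +10.4 kcal/mol to +13.9 kcal/mol for four in five; this step's correction lies inside that range. For a further step of the class: its electronic barrier plus 12.3 kcal/mol, margin 1.9 kcal/mol: enough in at least four of five counted steps. Tried on this step: 11.1 kcal/mol and 12.3 kcal/mol add up to 23.4 kcal/mol; the calculation gives 24.1 kcal/mol: 0.7 kcal/mol off, inside the margin.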